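Which bonds change in the step `CC[C:8](=[O:7])/[CH:6]=[C:4](/C)[O:1][C:5](=O)c1ccc(F)cc1>>CC/[C:8]([O:7][C:5](=O)c1ccc(F)cc1)=[CH:6]/[C:4](C)=[O:1]`, and how high is its barrier? As drawn, from left to right, this step is a 1,5-shift of an acyl group between the two oxygens of an enol ester of a 1,3-dicarbonyl compound. O7-C5 forms and O1-C5 breaks; these are the two bonds that have to be made and broken. Four further bonds change order as drawn: C8-C6 rises to a double bond, C4-O1 rises to a double bond, O7-C8 drops to a single bond, and C6-C4 drops to a single bond. The reactant holds a five-atom chain running from O1 through C4, C6 and C8 to O7. At one end, O1 is an enol oxygen, joined to C4 and to the acyl carbon C5. At the other end, O7 is a ketone oxygen on C8. C4 bears a methyl group, C8 an ethyl group, and C6, between them, one hydrogen. The double bond between C6 and C4 is drawn with O1 cis to C8. C5 carries its own carbonyl oxygen and a para-fluorophenyl ring, and neither of these stands among the changing bonds; the methyl group, the ethyl group and the hydrogen on C6 likewise stay in place. Reactant and product are isomers. The product holds the para-fluorobenzoyl group on O7, a new double bond between C8 and C6, drawn with O7 cis to C4, and a ketone at C4 with O1 as its oxygen. Both barriers are electronic energies in the gas phase, counted from the reactant at its lowest located minimum, on geometries from B3LYP-D3(BJ)/def2-SVP. This step's barrier reads 15.5 kcal/mol at B3LYP-D3(BJ)/def2-SVP and 16.5 kcal/mol at ωB97M-V/def2-TZVP, a move by +1.0 kcal/mol. Of its class 160 steps are computed alike: for them that move has a median of +1.8 kcal/mol, and eight of ten lie between +1.0 kcal/mol and +2.9 kcal/mol: this step lies at the lower edge of that span. What to allow for on a next step of this class computed alike: 1.1 kcal/mol around the barrier at B3LYP-D3(BJ)/def2-SVP with the class's median added, as in eight of ten or more of these steps. On this step itself 15.5 kcal/mol with the median added gives 17.3 kcal/mol, 0.8 kcal/mol from the 16.5 kcal/mol at ωB97M-V/def2-TZVP: within that allowance.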